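`[Pd+:4](<-[OH:5][B-:1]1([c:2]2ccc(cc2)F)OCCO1)(<-[P:3](c1ccccc1)(c1ccccc1)c1ccccc1)[c:6]1c2c(oc1C1=CN3CCC1CC3)cccc2`

A: The fluorophenyl sits on B1 through C2, and the benzofuranyl sits on Pd4 through C6.

B: The bridged bicyclic amine hangs from the furan ring. `[Pd+:4](<-[OH:5][B-:1]1([c:2]2ccc(cc2)F)OCCO1)(<-[P:3](c1ccccc1)(c1ccccc1)c1ccccc1)[c:6]1c2c(oc1C1=CN3CCC1CC3)cccc2>>[Pd:4]([c:6]1c(C2C3CCN(CC3)C=2)oc2ccccc12)(<-[OH:5][B:1]1OCCO1)([c:2]1ccc(F)cc1)<-[P:3](c1ccccc1)(c1ccccc1)c1ccccc1`

A: Pd4 carries C6, P3 and the hydroxyl oxygen O5. P3 belongs to triphenylphosphine.

B: B1 carries C2, O5 and both ring oxygens of a glycol ester.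

A: What is this event?

B: The change drawn is a transmetalation from a bound boronate.

A: How much was computed?

B: Only this step of the coupling was computed, starting from the bound boronate.

A: The source?

B: OrbMol v2 (a neural network potential) produced both geometries and energies.

A: What did the forecaster think?

B: The forecaster took Pd4 for a square-planar cation paired with a tetrahedral boronate through O5. It judged that C2 already leaned on the open site opposite P3, and pictured C2 sliding from B1 to Pd4. It reasoned that the para fluorine cost little, as the borate stayed electron-rich. It placed the main cost in seating the aryl opposite the strongly donating phosphine and beside the bulky benzofuranyl group, and settled on a moderate barrier. Its saddle point shared C2 between Pd4 and B1. It foresaw a downhill step, as charge separation vanished and a strong palladium-aryl bond formed, with O5 as a weaker donor taking back part of the gain.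

A: What did the calculation find?

B: C2 already touches Pd4 at the start, though the drawing shows no bond between the two. The bond Pd4-C2 is completed, and C2-B1 is lost. Pd4-C2 is 2.31 Å at the start, 2.13 Å at the saddle point and 2.04 Å at the end. C2-B1 moves from 1.64 Å at the start to 2.01 Å at the saddle. At the start the angle Pd4-C2-B1 is 85°, at the transition state 75°.

A: And around the metal?

B: Around Pd4, C2 faces P3 and O5 faces C6 in the transition state. At the saddle point Pd4-P3 is 2.30 Å; it is 2.24 Å at the start and 2.36 Å at the end. Pd4-O5 is 2.11 Å at the start and 2.15 Å in the transition state. Pd4-C6 runs from 1.97 Å through 1.97 Å at the saddle to 1.96 Å.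

A: The forecast geometry?

B: For the forming bond at the transition state the guess came to 2.20 Å, 0.07 Å too long. On the breaking bond at the saddle point the forecaster named 1.85 Å, which is 0.16 Å too short.

A: What stands behind the energies?

B: The potential was trained to match ωB97M-V in def2-TZVPD.

A: Where do they begin?

B: The measure is gas-phase electronic energy, from the starting form, save where noted. The step demands a climb of 11.4 kcal/mol in electronic energy to the saddle point and carries a free energy barrier of 10.8 kcal/mol at 298 K (low modes treated after Grimme). One initial conformer stands behind the barrier. For the barrier in electronic energy the guess came to 12.0 kcal/mol, 0.6 kcal/mol too high.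

A: And the finish?

B: The end lies 1.5 kcal/mol below the start in electronic energy. The free energy of the step at 298 K comes to -1.6 kcal/mol. The end faces a return barrier of 12.9 kcal/mol in electronic energy. For the end minus the start in electronic energy the guess came to -14.0 kcal/mol, 12.5 kcal/mol too low.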